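A: The forecaster thought of silicon at the first look, and it reasoned that silicon would be the atom to watch. The step as drawn is `C[N:3]([SiH3:4])[C:5](OC1CCC1)=[O:6]>>C/[N:3]=[C:5](\OC1CCC1)[O:6][SiH3:4]`.

B: What is bonded to what on the left?

A: N3 carries a methyl group, Si4 and C5. C5 carries N3, the doubly bonded O6 and an oxygen that leads to a cyclobutyl group. Si4 has three hydrogens besides N3.

B: And on the right?

A: Si4 sits on O6, and N3 is doubly bonded to C5. The methyl group stays on N3, and the oxygen of the cyclobutyl group stays on C5.

B: Which bonds change?

A: Si4-O6 forms and Si4-N3 breaks. N3-C5 rises to a double bond, and C5-O6 drops to a single bond. All four of these bonds lie among the atoms N3, C5, O6 and Si4. As drawn, from left to right, this step is a 1,3-shift of a silyl group from nitrogen to oxygen.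

B: What did the forecaster make of the saddle point?

A: The forecaster pictured a small ring through N3, C5, O6 and Si4. It pictured silicon five-coordinate there in a trigonal bipyramid-like arrangement. The forecaster reasoned that silicon would tolerate such an arrangement fairly well.

B: Where would the cost of reaching it come from?

A: The forecaster argued that the small ring would cost energy. It reasoned that a silicon bond to nitrogen partly lost and a silicon bond to oxygen partly made would cost energy too. It judged the height of the barrier from those two costs.

B: And what would the geometry look like?

A: The forecaster expected the breaking bond to stretch clearly beyond its length in the reactant. It expected the forming bond to be slightly shorter than the breaking bond at the saddle point. It expected that forming bond to stay longer than a finished silicon-oxygen bond. The two partial bonds should be of comparable strength there, and that would make the transition state central.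

B: Then to the calculation. What happens to the bond that leaves silicon?

A: The optimised structures have Si4-N3 at 1.78 Å at the reactant end of the path and Si4-N3 at 2.02 Å at the transition state. The forecast of 2.08 Å for Si4-N3 was 0.06 Å too long, which counts as a hit.

B: And the bond that arrives at silicon?

A: The calculation has Si4-O6 at 1.93 Å. The forecast of 1.98 Å for Si4-O6 was 0.05 Å too long, which counts as a hit. The path ends with Si4-O6 at 1.72 Å at the product end of the path.

B: How far have the bonds come at the saddle point?

A: One convention comes in here: the bond orders are of Wiberg's kind, in the IAO basis and the charges are IAO charges, at B3LYP-D3(BJ)/def2-SVP. Silicon shares Si4-O6 with a bond order of 0.45 at the transition state and Si4-N3 with a bond order of 0.45. At C5 stand N3-C5 with a bond order of 1.47 and C5-O6 with a bond order of 1.24.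

B: And as progress along each bond?

A: Si4-O6 has made 61% of its change in bond order. Si4-N3 has made 49% of its change in bond order. On average the two forming and breaking bonds stand at 55% of their change in bond order. The blind forecast that the transition state would be central holds: this is a central transition state.

B: What do the charges on the three atoms around the moving group show?

A: Silicon has a charge of 0.76 e on Si4 at the reactant end of the path and a charge of 0.80 e on Si4 at the transition state. Nitrogen has a charge of -0.45 e on N3 at the reactant end of the path and a charge of -0.39 e on N3 at the transition state. Oxygen has a charge of -0.52 e on O6 at the reactant end of the path and a charge of -0.56 e on O6 at the transition state.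

B: Now the energies. What do they refer to?

A: Unless something else is named, an energy here is an electronic energy at ωB97X-D/def2-SVP on geometries from B3LYP-D3(BJ)/def2-SVP in the gas phase, and a barrier is counted from the minimum at the reactant end of the path. The step as a whole comes with a reaction energy of 14.3 kcal/mol in electronic energy between the minima at the two ends of the path at ωB97X-D/def2-SVP//B3LYP-D3(BJ)/def2-SVP in the gas phase.

B: Does the medium matter for the climb?

A: Going from the gas phase to the SMD (solvation model based on density) continuum model of acetonitrile at B3LYP-D3(BJ)/def2-SVP, in electronic energy, moves the barrier, counted from the reactant at its lowest located minimum, by 0.6 kcal/mol, which counts as about the same. Going from the gas phase to the SMD (solvation model based on density) continuum model of toluene at B3LYP-D3(BJ)/def2-SVP, in electronic energy, moves the barrier, counted from the reactant at its lowest located minimum, by 0.2 kcal/mol, which counts as about the same.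

B: How high is the barrier across the methods?

A: In the calculation, keeping the structures of the saddle point and of the minima on both sides as B3LYP-D3(BJ)/def2-SVP gave them, the barrier in electronic energy above the minimum at the reactant end of the path in the gas phase is 19.4 kcal/mol at B3LYP-D3(BJ)/def2-SVP, 21.1 kcal/mol at M06-2X/6-311+G(d,p), 16.4 kcal/mol at PBE0-D3(BJ)/def2-TZVP, 20.9 kcal/mol at ωB97X-D/6-311+G(d,p) and 19.3 kcal/mol at ωB97X-D/def2-SVP. The blind forecast of 22.0 kcal/mol for the barrier in electronic energy above the minimum at the reactant end of the path at ωB97X-D/def2-SVP//B3LYP-D3(BJ)/def2-SVP in the gas phase was 2.7 kcal/mol too high.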